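Let us stand at the board and read what hangs on the atoms that react in `COC(=O)[N:8]=[N+:7]=[N-:5].NC(=O)[CH:3]=[CH2:2]>>COC(=O)[N:8]1[N:7]=[N:5][C@@H:3](C(N)=O)[CH2:2]1`. On the left we have a chain of three nitrogens. N8 carries the methoxycarbonyl group through its carbonyl carbon, N7 in the middle bears the formal plus charge, and N5 at the terminus bears the formal minus charge and has no substituent. On the right we have the alkene. C3 carries the primary amide group, while C2 is a methylene end.

Now we match the ends. In the drawn product N8 is bonded to C2 and N5 is bonded to C3, so the amide group sits on the ring carbon next to N5 and the methoxycarbonyl group stays on N8. Two bonds form, N8-C2 and N5-C3, and the atoms N8, N7, N5, C3 and C2 close into a five-membered ring. Along the way C2-C3 drops to a single bond, and N8-N7 drops to a single bond as well.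

The step drawn here, read from left to right, is a 1,3-dipolar cycloaddition of an azide to an alkene.

Two conventions go in the corner of the board. Barriers are counted from the complex of the two partners; unless something else is named they are given in electronic energy, in the gas phase, at B3LYP-D3(BJ)/def2-SVP. In the same corner we note that by bond order is meant the Wiberg bond order in the IAO basis.

Now we walk the path from the reactant end. We put the pointer on the pairs N8 and C2, N5 and C3: 4% into the stretch of the path in which the bonds change, the electronic energy at B3LYP-D3(BJ)/def2-SVP in the gas phase stands at 12.1 kcal/mol above the complex of the two partners; N8-C2 is 2.47 Å long (bond order 0.07), N5-C3 is 2.75 Å long (0.04).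

Where does the transition state lie? The transition state comes at 45% of the stretch of the path in which the bonds change. How high does it stand? The calculation finds a 19.9 kcal/mol barrier above the complex of the two partners, in electronic energy at B3LYP-D3(BJ)/def2-SVP in the gas phase. Right beside that figure stands a 24.3 kcal/mol barrier above the complex of the two partners, in electronic energy at ωB97M-V/def2-TZVP//B3LYP-D3(BJ)/def2-SVP in the gas phase.

The reacting atoms there form a ring of five atoms, and the arrangement is s-cis: the non-reacting carbonyl group on C3 has its oxygen on the same side of its bond to C3 as the double bond C2-C3.

How far have N8-C2 and N5-C3 come at that saddle point, counted in bond order? At the transition state the two forming bonds stand, on average, at 34% of their change in bond order; under 40% counts as early and over 60% as late, so it is early; the per cent of the stretch measures something else, the place on the way. Along the path the bonds change in one stage.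

Past the saddle point we go back to the same four atoms, N8, C2, N5 and C3: 75% into the stretch of the path in which the bonds change, the electronic energy at B3LYP-D3(BJ)/def2-SVP in the gas phase stands at 8.0 kcal/mol above the complex of the two partners; N8-C2 is 1.76 Å long (bond order 0.74), N5-C3 is 1.90 Å long (0.69).

From the point at 75% of that stretch the energy has 29.5 kcal/mol yet to fall to the minimum at the product end of the path. The step comes with a reaction energy of -21.5 kcal/mol between the minima at the two ends of the path, in electronic energy at B3LYP-D3(BJ)/def2-SVP in the gas phase.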